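How do I read this step from its structures, and what margin do I keep on the barrier of a further step of the same class?

Begin with the drawing, and with the groups that sit on and next to the reacting atoms: `C[CH:7](C)[C@@:9](C)(N)[CH:2]=O>>C[C:7](C)=[C:9](C)N.O=[CH2:2]`. The steps of one class all share one pattern of changing bonds between the same elements; in this step a carbon-hydrogen bond forms, a carbon-carbon bond breaks, a carbon-hydrogen bond breaks and a carbon-carbon single bond becomes a double bond; the members are steps that start from one molecule, taken from two public data sets and computed anew. Membership goes by the changing bonds and by which of them share an atom, not by what else the molecule bears; the largest member has 10 non-hydrogen atoms.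

The reactant is a single open-chain amino aldehyde. C2 is the aldehyde carbon: it bears the oxygen by a double bond, one hydrogen of its own, and C9. C9 is a stereocentre with no hydrogen on it, and it carries a methyl group, the amino group, C2 and C7. C7 bears two methyl groups and H7. The C7-H7 bond breaks, the C9-C2 bond breaks, the C2-H7 bond forms, and the C9-C7 bond rises to a double bond. At the saddle point C2, H7, C7 and C9 form a ring of four atoms. The step gives two molecules. One is an enamine: the new double bond joins C7, with its two methyl groups, to C9, with its methyl group and the amino group. The other is formaldehyde, in which C2 now bears the former H7 as well as its own hydrogen and the oxygen.

The two barriers told here count from the minimum at the reactant end of the path; in this class one molecule passes through the saddle point; all at B3LYP-D3(BJ)/def2-SVP in the gas phase, the geometries and harmonic frequencies too. The energy that vibrations keep at absolute zero, the zero-point energy, differs between starting point and saddle point: that difference is added to the electronic barrier. A correction of -3.2 kcal/mol leads from this step's barrier of 63.7 kcal/mol in electronic energy to 60.5 kcal/mol with zero-point energy. 270 of this class's steps give a median correction of -3.7 kcal/mol; their middle four fifths span -5.7 kcal/mol to -2.9 kcal/mol; the step told here lies inside that range. The rule to carry over: electronic barrier less 3.7 kcal/mol gives the barrier with zero-point energy, within 2.0 kcal/mol for at least four in five counted steps. Here: 60.0 kcal/mol with the median correction, 60.5 kcal/mol by the calculation: 0.5 kcal/mol apart, inside the margin.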